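`CC(C)(C)[C:1]([C-:9](C#N)[N+:3](C)=[CH2:6])=[O:8]>>CC(C)(C)[C:1]1=[C:9](C#N)[N:3](C)[CH2:6][O:8]1`

`C[N+:3](=[CH2:6])[C-:9](C#N)[CH:1]=[O:8]>>C[N:3]1[CH2:6][O:8][CH:1]=[C:9]1C#N`

The pair shown is made of two reactions of a single class: each time, from left to right as drawn, a ring closure of an acyl azomethine ylide to a 4-oxazoline.

The single change between the two structures is the group on C1: a tert-butyl group in the tert-butyl member, a hydrogen atom in the hydrogen member. On the left-hand side of each reaction stands an open-chain ylide with formal charges on two neighbouring atoms: positive on N3, negative on C9. N3 carries a double bond to the methylene carbon C6, and C9 is joined to C1, the carbon of a carbonyl group with O8. On the right-hand side stands an uncharged five-membered ring of O8, C1, C9, N3 and C6. In both members the same bond is new: C6-O8 forms and closes the ring. No link between two atoms is gone from the left-hand side. N3-C6 drops to a single bond, C1-O8 drops to a single bond, and C9-C1 rises to a double bond. The changed group stands directly on C1 on each side, an atom of both C9-C1 and C1-O8. On the left-hand side that atom is the carbonyl carbon; on the right-hand side it is a ring atom next to O8 and C9.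

Lower means further towards the negative; at 1.0 kcal/mol or less apart, two reaction energies are too close to call; only the level changes; the reaction energies stay electronic and in the gas phase; the structures of reactants and products were optimised once, at B3LYP-D3(BJ)/def2-SVP, and both levels use them; right-hand side less left-hand side, taken between the reactant and the product, each at its lowest located minimum: that is either member's reaction energy.

Taken at B3LYP-D3(BJ)/def2-SVP, the reaction energy is -4.5 kcal/mol in the tert-butyl member's case and -0.3 kcal/mol in the hydrogen member's: the tert-butyl member is lower in reaction energy by 4.2 kcal/mol.

The tert-butyl member has a reaction energy of -10.4 kcal/mol at ωB97M-V/def2-TZVP, the hydrogen member one of -7.3 kcal/mol; the difference comes to 3.1 kcal/mol, and the lower value belongs to the tert-butyl member.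

The difference, the hydrogen member's reaction energy less the tert-butyl member's, is itself a reaction energy: that of a formal exchange, the hydrogen member's reaction run forwards and the tert-butyl member's run backwards.

Putting ωB97M-V/def2-TZVP in place of B3LYP-D3(BJ)/def2-SVP shifts the tert-butyl member's reaction energy by -5.9 kcal/mol and the hydrogen member's by -7.0 kcal/mol: the difference goes from +4.2 kcal/mol to +3.1 kcal/mol, a change of 1.1 kcal/mol.

In this class, where 30 pairs of 33 reactions are counted, the median sizes are 6.4 kcal/mol for the shift of a reaction energy and 0.7 kcal/mol for the change of a difference; in eight pairs out of ten the change stays at 1.1 kcal/mol or less; a lower member is named at B3LYP-D3(BJ)/def2-SVP in 23 pairs; at ωB97M-V/def2-TZVP that member stays lower in 17, gives way in none, and the call is too close in 6; the pairs counted for the class include this pair.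

Given a further pair from this class, carry the difference at B3LYP-D3(BJ)/def2-SVP over unchanged; eight times out of ten the difference at ωB97M-V/def2-TZVP lies within 1.1 kcal/mol of that; the lower member stays the lower in 17 of 23 pairs that can be ranked; for a single reaction energy the median shift is 6.4 kcal/mol: at least twice a difference's 0.7 kcal/mol; the accuracy of either level is not what these counts test.

The rule, applied to this pair, misses by 1.1 kcal/mol, within the 1.1 kcal/mol allowed; the ranking is the same both times: the tert-butyl member lies lower at B3LYP-D3(BJ)/def2-SVP and at ωB97M-V/def2-TZVP.

How often such an estimate holds was counted on some computed cases of the class; for further cases it may hold less often.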